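Two groups flank the carbon-carbon double bond of `C/[CH:4]=[CH:1]\N`: an amino group on C1 and a methyl group on C4, drawn cis to one another, with one hydrogen on each of these two carbons. In `C[C:8](N)=[O:3]` the carbonyl carbon C8 bears a methyl group and an amino group beside its double bond to O3. The product as drawn is `C[C@@:8]1(N)[O:3][C@@H:1](N)[C@H:4]1C`. In this step a carbon-carbon bond forms, a carbon-oxygen bond forms, a carbon-carbon double bond becomes a single bond and a carbon-oxygen double bond becomes a single bond; the steps of its class, steps that start from two molecules, taken from a public data set and computed anew, all share this pattern of bonds between the same elements. The sorting looks at the changing bonds and at which of them share an atom, at nothing beyond in the molecules; the members hold up to 10 non-hydrogen atoms. Four atoms carry the changes, two from each molecule. C8-C4 forms, joining the carbonyl carbon of the one molecule to the methyl-bearing carbon of the other. O3-C1 forms, joining the carbonyl oxygen to the carbon that bears the amino group. C1-C4 drops to a single bond, and C8-O3 drops to a single bond. The product contains a four-membered ring of three carbons and one oxygen. In that ring C8 bears a methyl group and an amino group and no hydrogen, C1 bears an amino group and a hydrogen, C4 bears a methyl group and a hydrogen, and O3 links C8 to C1. The drawing gives all three of these carbons a defined configuration. At the saddle point C8, C4, C1 and O3 form a ring of four atoms. In this class two molecules meet at the saddle point; level, geometries and harmonic frequencies: B3LYP-D3(BJ)/def2-SVP; ideal gases, 298.15 K, 1 atm each; barriers count from the separated molecules. Zero-point energy, thermal enthalpy and entropy all change on the way up; the first two changes, and minus the temperature times the third, make the electronic barrier a free energy of activation. This step's barrier is 45.2 kcal/mol in electronic energy and 61.2 kcal/mol in free energy: a correction of +16.0 kcal/mol. Two molecules become one unit at the saddle point, so free motion turns into vibration: the entropy term alone comes to +15.5 kcal/mol. Among 181 steps of this class the correction runs from +12.1 kcal/mol to +15.3 kcal/mol in four cases of five, with +13.7 kcal/mol as its median; the step told here lies over that range. With 13.7 kcal/mol added, the electronic barrier met the barrier in free energy within 1.6 kcal/mol in at least four of five counted steps; the same serves for a further step of the class. 45.2 kcal/mol plus 13.7 kcal/mol makes 58.9 kcal/mol; computed: 61.2 kcal/mol; the gap, 2.3 kcal/mol, lies outside the margin.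

How often such an estimate holds was counted on some computed cases of the class; for further cases it may hold less often.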